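`[H]/N=[CH:2]\[N:8](C)[O:1][CH3:4]`

Student: How high is the barrier for this fragmentation, and how far does the number depend on the level at which it is evaluated?

Tutor: Let us begin with the bonds. C2-H4 forms, while C4-H4 breaks and N8-C2 breaks. That is the whole list of bonds made and lost, and you can read it straight from the labelled reaction, `[H]/N=[CH:2]\[N:8](C)[O:1][CH3:4]>>C/[N:8]=[O+:1]/[CH2-:4].N=[CH2:2]`.

Now look at where these atoms sit in the reactant `[H]/N=[CH:2]\[N:8](C)[O:1][CH3:4]`. N8 carries three groups: a methyl group, the carbon C2 of the imine unit, and the oxygen O1. O1 in turn carries the methyl carbon C4, and H4 is one of the hydrogens on C4. The hydrogen leaves C4 and ends on C2, and C2 parts from N8. Two molecules result. One is `N=[CH2:2]`, which holds C2 with its new hydrogen. The other is `C/[N:8]=[O+:1]/[CH2-:4]`, drawn with a positive formal charge on O1 and a negative one on C4, where N8 is now double-bonded to O1.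

The saddle point and the minima on both sides of it were optimised at B3LYP-D3(BJ)/def2-SVP in the gas phase. Every other level is a single point on those same structures. So two questions are open. How high is the climb at the level of the geometries? And what do the other levels give for it?

Before any energy, the convention: what follows is electronic energy at B3LYP-D3(BJ)/def2-SVP in the gas phase wherever nothing else is named, with each barrier counted from the minimum at the reactant end of the path.

For the climb to the saddle point the calculation gives a barrier in electronic energy above the minimum at the reactant end of the path at B3LYP-D3(BJ)/def2-SVP in the gas phase that comes to 76.6 kcal/mol. The two end points of the path are separated by a 65.5 kcal/mol reaction energy in electronic energy between the minima at the two ends of the path at B3LYP-D3(BJ)/def2-SVP in the gas phase.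

Now we turn to the single points, one after another. What does each of them give for the same climb? To begin, the single points yield a barrier in electronic energy above the minimum at the reactant end of the path at B3LYP/def2-SVP//B3LYP-D3(BJ)/def2-SVP in the gas phase that comes to 77.2 kcal/mol. As for the shift, set against B3LYP-D3(BJ)/def2-SVP, B3LYP/def2-SVP//B3LYP-D3(BJ)/def2-SVP moves the barrier, counted from the minimum at the reactant end of the path, by 0.7 kcal/mol, which counts as about the same, both in electronic energy in the gas phase. The reaction energy is a 64.7 kcal/mol reaction energy in electronic energy between the minima at the two ends of the path at B3LYP/def2-SVP//B3LYP-D3(BJ)/def2-SVP in the gas phase.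

Two sets of single points remain. For one of them we find a barrier in electronic energy above the minimum at the reactant end of the path at M06-2X/def2-TZVP//B3LYP-D3(BJ)/def2-SVP in the gas phase that comes to 84.5 kcal/mol, and beside it a 70.8 kcal/mol reaction energy in electronic energy between the minima at the two ends of the path at M06-2X/def2-TZVP//B3LYP-D3(BJ)/def2-SVP in the gas phase. In terms of the shift, set against B3LYP-D3(BJ)/def2-SVP, M06-2X/def2-TZVP//B3LYP-D3(BJ)/def2-SVP raises the barrier, counted from the minimum at the reactant end of the path, by 7.9 kcal/mol, both in electronic energy in the gas phase.

To close, there is a barrier in electronic energy above the minimum at the reactant end of the path at ωB97M-V/def2-TZVP//B3LYP-D3(BJ)/def2-SVP in the gas phase that comes to 83.5 kcal/mol, along with a 69.8 kcal/mol reaction energy in electronic energy between the minima at the two ends of the path at ωB97M-V/def2-TZVP//B3LYP-D3(BJ)/def2-SVP in the gas phase. Set against B3LYP-D3(BJ)/def2-SVP, ωB97M-V/def2-TZVP//B3LYP-D3(BJ)/def2-SVP raises the barrier, counted from the minimum at the reactant end of the path, by 6.9 kcal/mol, both in electronic energy in the gas phase.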